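A: Look at the structures: `C[C@:2]12[C@@H](C(N)=O)C[C@H:1]([CH:6]=[N:7]1)[N:4]=[N:5]2>>C[C:2]1=[N:7][CH:6]=[CH:1]C[C@@H]1C(N)=O.[N:4]#[N:5]`. The forecaster thought at once of two carbon-nitrogen bonds that would be cleaved to set free a very stable small molecule.

B: Which atoms are those?

A: N5 is bonded to C2 and N4 to C1, and N4 and N5 are joined by a double bond. C6 and N7 make a second bridge between C1 and C2, and the amide group stands on the carbon next to C2.

B: What kind of step is this?

A: The step drawn here, read from left to right, is a retro-Diels-Alder loss of dinitrogen from the bicyclic adduct of an azine and an alkene.

B: Are the two bonds alike?

A: The forecaster reasoned that they would differ. C2 carries a methyl group and no hydrogen, while C1 carries a hydrogen. It thought the methyl group would stabilise any electron deficiency or radical character developing at C2. It judged that C1 would be less able to support partial bond rupture. So it expected C2-N5 to be stretched noticeably more than N4-C1 at the transition state.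

B: And how would that transition state look?

A: The forecaster concluded that it would be central. It reasoned that both bonds would be stretched a long way while the nitrogen pair would still be short of a triple bond.

B: How high should the climb be?

A: The forecaster argued that a conjugated product should make the loss of dinitrogen easier. It reasoned that a concerted path would avoid a high-energy diradical. It judged that the driving force would be moderate for a ring that would end up conjugated.

B: Now the calculation. Start with the bond on the carbon that bears the methyl group.

A: The computed path starts with C2-N5 measuring 1.51 Å at the reactant end of the path and reaches C2-N5 measuring 1.84 Å at the transition state. The forecast of 2.25 Å for C2-N5 is 0.41 Å longer than the calculated value.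

B: And its partner at the other end of the bridge?

A: The optimised structure has N4-C1 measuring 1.50 Å at the reactant end of the path and then N4-C1 measuring 1.83 Å at the transition state. The forecast of 2.05 Å for N4-C1 is 0.22 Å longer than the calculated value. Placed side by side, C2-N5 at the transition state, 1.84 Å, and N4-C1, 1.83 Å, are about the same.

B: Lengths aside, what else describes this structure?

A: By bond order is meant the Wiberg bond order in the IAO basis, by charge the IAO charge, at B3LYP-D3(BJ)/def2-SVP. In those terms the calculation has a bond order of 0.55 for C2-N5 at the transition state and a bond order of 0.57 for N4-C1.

B: And the bonds whose order goes up?

A: The nitrogen pair and the ring carry a bond order of 2.32 for N5-N4, a bond order of 1.26 for C2-N7 and a bond order of 1.24 for C1-C6. The remaining changing bond shows a bond order of 1.58 for C6-N7.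

B: How far along the way does that put the two breaking bonds?

A: C2-N5 has covered 41% of the way to its product bond order, and N4-C1 has covered 39% of the way to its product bond order. On average the two breaking bonds stand at 40% of their change in bond order. C2-N5 and N4-C1 are about equally far along at the transition state. Along the path C2-N5 and N4-C1 change together, and along the path the bonds change in one stage. The blind forecast that the transition state would be central does not hold: this is an early transition state.

B: That leaves the energies.

A: Unless something else is named, an energy here is an electronic energy at M06-2X/def2-TZVP on geometries from B3LYP-D3(BJ)/def2-SVP in the gas phase, and a barrier is counted from the minimum at the reactant end of the path. Over the whole step the calculation finds a reaction energy of -37.4 kcal/mol in electronic energy between the minima at the two ends of the path at M06-2X/def2-TZVP//B3LYP-D3(BJ)/def2-SVP in the gas phase.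

B: And the climb itself, across the methods?

A: With the saddle point and the minima on both sides kept as optimised at B3LYP-D3(BJ)/def2-SVP, the barrier in electronic energy above the minimum at the reactant end of the path in the gas phase comes to 8.3 kcal/mol at B3LYP-D3(BJ)/def2-SVP, 7.0 kcal/mol at B3LYP-D3(BJ)/def2-TZVP, 10.8 kcal/mol at M06-2X/6-311+G(d,p), 12.0 kcal/mol at ωB97M-V/def2-TZVP and 10.6 kcal/mol at M06-2X/def2-TZVP. The blind forecast of 28.0 kcal/mol for the barrier in electronic energy above the minimum at the reactant end of the path at M06-2X/def2-TZVP//B3LYP-D3(BJ)/def2-SVP in the gas phase lies 17.4 kcal/mol over the calculated value.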